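Notes to self: azide plus terminal alkyne, one group changed. Start with the difluoromethyl member as drawn: `CC(C)[N:3]=[N+:1]=[N-:7].FC(F)C[C:4]#[CH:5]>>CC(C)[n:3]1[n:1][n:7][cH:5][c:4]1CC(F)F`. The azide is `CC(C)[N:3]=[N+:1]=[N-:7]`. An isopropyl group sits on N3, N1 is the central nitrogen and N7 the terminal one. On the alkyne, C5 carries a hydrogen and C4 carries a methylene. That methylene bears a difluoromethyl group. The trifluoromethoxy member is drawn `CC(C)[N:3]=[N+:1]=[N-:7].FC(F)(F)OC[C:4]#[CH:5]>>CC(C)[n:3]1[n:1][n:7][cH:5][c:4]1COC(F)(F)F`. It has the same azide and the same methylene on C4, and the methylene now bears an oxygen with a trifluoromethyl group on it. So the change sits on neither alkyne carbon and on no atom next to one; it starts beyond the methylene. Two bonds form, N3-C4 and N7-C5. The product is a five-membered ring holding three nitrogens.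

From the structures, one would expect both groups to act only inductively through the saturated methylene. They should pull density from the triple bond and lower its empty orbital a little, which should help the filled orbital of the azide. The forecaster reasoned that the trifluoromethoxy group would be the stronger acceptor of the two. It reasoned that the oxygen would pass the pull of its trifluoromethyl group through the methylene better than a difluoromethyl carbon could. The forecaster concluded that the two barriers would be effectively the same, with the trifluoromethoxy member marginally below the difluoromethyl one.

Unless something else is named, barriers are counted from the separated molecules and given in electronic energy, in the gas phase, at ωB97M-V/def2-TZVP//B3LYP-D3(BJ)/def2-SVP. The ordering: the blind forecast that the two barriers would come out about the same does not hold: the barrier in electronic energy above the separated molecules at ωB97M-V/def2-TZVP//B3LYP-D3(BJ)/def2-SVP in the gas phase for the difluoromethyl member, 19.1 kcal/mol, is higher than that for the trifluoromethoxy member, 16.6 kcal/mol. The blind forecast of 0.5 kcal/mol for the gap between the two barriers in electronic energy above the separated molecules at ωB97M-V/def2-TZVP//B3LYP-D3(BJ)/def2-SVP in the gas phase came out 2.0 kcal/mol too small. Going from one group to the other, the barrier in electronic energy above the separated molecules at ωB97M-V/def2-TZVP//B3LYP-D3(BJ)/def2-SVP in the gas phase of the difluoromethyl member lies 2.5 kcal/mol above that of the trifluoromethoxy member.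

Now the transition states. Bond orders are Wiberg bond orders in the IAO basis, at B3LYP-D3(BJ)/def2-SVP. The change stands on the C4 side of the alkyne. The bond to ask about is N3-C4, then N7-C5. N7-C5 and N3-C4 are about equally far along at the transition state of the trifluoromethoxy member, and at the transition state of the difluoromethyl member, N7-C5 and N3-C4 are about equally far along. As for the position on the path, the transition state is early in both members. The two members are about the same in the mean share of their change in bond order that the two forming bonds have made, the share of its change in bond order that N3-C4 has made, the share of its change in bond order that N7-C5 has made and the synchronicity, all at the transition state.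

Where does the step end? The reaction energy in electronic energy between the separate, relaxed molecules of the two sides at ωB97M-V/def2-TZVP//B3LYP-D3(BJ)/def2-SVP in the gas phase for the difluoromethyl member, -75.7 kcal/mol, is higher than that for the trifluoromethoxy member, -77.8 kcal/mol. Last stop, the barriers from the method of the geometry optimisation: the barrier in electronic energy above the separated molecules at B3LYP-D3(BJ)/def2-SVP in the gas phase for the difluoromethyl member, 12.1 kcal/mol, is higher than that for the trifluoromethoxy member, 9.6 kcal/mol.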